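`O=[C:1]1[CH2:9][C:5](C(F)(F)F)=[C:2](c2ccccc2)[CH2:7][O:4]1`

A: Start with the ring. C1 is a carbonyl carbon bonded to the ring oxygen O4 and to the methylene C9. C9 leads to C5, which carries a trifluoromethyl group, and C5 is double-bonded to C2, which carries a phenyl group. C2 is joined to the methylene C7, and C7 closes back onto O4. The ring has six members. The step as drawn is `O=[C:1]1[CH2:9][C:5](C(F)(F)F)=[C:2](c2ccccc2)[CH2:7][O:4]1>>O=[C:1]=[O:4].FC(F)(F)[C:5](=[CH2:9])[C:2](c1ccccc1)=[CH2:7]`.

B: Which bonds change?

A: C9-C1 and C7-O4 break. C9-C5, C2-C7 and O4-C1 each rise to a double bond, while C5-C2 drops to a single bond.

A: The step drawn here, read from left to right, is a retro-hetero-Diels-Alder loss of carbon dioxide from a 3,6-dihydro-2-pyranone to a diene.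

B: What should that cost?

A: The forecaster reasoned that carbon dioxide was a reluctant partner for a diene. It expected the loss of `O=C=O` to be demanding because the pi bonds of that molecule were strong, a mistaken reason, since one of those bonds forms in this step and its strength favours the loss. It thought both breaking bonds would have to stretch before any compensation arrived. The forecaster argued that the phenyl group should help slightly through conjugation with the forming double bond. It judged that the trifluoromethyl group would give no such help. It expected the two neighbouring groups to twist the diene out of conjugation and erode that gain.

B: And the balance between the two sides?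

A: The forecaster reasoned that two strong single bonds and one carbon-carbon pi bond would be traded for two carbon-carbon pi bonds and a very stable carbon dioxide. It expected no credit for releasing a gas, because entropy stood outside an electronic count. It thought the twisted diene would add little stabilisation. It expected the electronic balance to lean uphill.

B: Now the calculation. What is the convention?

A: Barriers are counted from the reactant at its lowest located minimum; unless something else is named they are given in electronic energy, in the gas phase, at ωB97M-V/def2-TZVP//B3LYP-D3(BJ)/def2-SVP. For the climb out of `O=C1CC(C(F)(F)F)=C(c2ccccc2)CO1`, the calculation finds a barrier in electronic energy above the reactant at its lowest located minimum at ωB97M-V/def2-TZVP//B3LYP-D3(BJ)/def2-SVP in the gas phase that comes to 49.7 kcal/mol. The blind forecast of 47.0 kcal/mol for the barrier in electronic energy above the reactant at its lowest located minimum at ωB97M-V/def2-TZVP//B3LYP-D3(BJ)/def2-SVP in the gas phase was 2.7 kcal/mol too low.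

B: Go through the other kinds of energy.

A: Next comes a barrier in electronic energy with zero-point energy above the reactant at its lowest located minimum at ωB97M-V/def2-TZVP//B3LYP-D3(BJ)/def2-SVP in the gas phase that comes to 47.1 kcal/mol. The enthalpy counterpart is a barrier in enthalpy above the reactant at its lowest located minimum at ωB97M-V/def2-TZVP//B3LYP-D3(BJ)/def2-SVP in the gas phase that comes to 47.2 kcal/mol.

B: What is the free energy of activation?

A: It is the gap between the saddle point and the starting minimum once thermal and entropic terms are counted, the quantity that enters a rate expression. The harmonic treatment yields a barrier in free energy (harmonic, 1 atm) above the reactant at its lowest located minimum at ωB97M-V/def2-TZVP//B3LYP-D3(BJ)/def2-SVP in the gas phase that comes to 47.1 kcal/mol. With the standard state changed, there is a barrier in free energy (harmonic, 1 M) above the reactant at its lowest located minimum at ωB97M-V/def2-TZVP//B3LYP-D3(BJ)/def2-SVP in the gas phase that comes to 47.1 kcal/mol. Treating the low modes after Grimme gives a barrier in free energy (low modes after Grimme, 1 atm) above the reactant at its lowest located minimum at ωB97M-V/def2-TZVP//B3LYP-D3(BJ)/def2-SVP in the gas phase that comes to 47.1 kcal/mol, and with the other standard state a barrier in free energy (low modes after Grimme, 1 M) above the reactant at its lowest located minimum at ωB97M-V/def2-TZVP//B3LYP-D3(BJ)/def2-SVP in the gas phase that comes to 47.1 kcal/mol. Going from electronic energy to free energy (harmonic, 1 atm) at B3LYP-D3(BJ)/def2-SVP in the gas phase lowers the barrier, counted from the reactant at its lowest located minimum, by 2.6 kcal/mol.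

B: Where else could the count start?

A: The minimum at the reactant end of the path is a starting point of its own, and from it the calculation has a barrier in electronic energy above the minimum at the reactant end of the path at ωB97M-V/def2-TZVP//B3LYP-D3(BJ)/def2-SVP in the gas phase that comes to 49.7 kcal/mol.

B: And where does the step lead?

A: The path ends with a reaction energy of -0.9 kcal/mol in electronic energy between the minima at the two ends of the path at ωB97M-V/def2-TZVP//B3LYP-D3(BJ)/def2-SVP in the gas phase. The geometry method gives a reaction energy of -0.9 kcal/mol in electronic energy between the minima at the two ends of the path at B3LYP-D3(BJ)/def2-SVP in the gas phase. The separated products show a reaction energy of 1.4 kcal/mol in electronic energy between the separate, relaxed molecules of the two sides at ωB97M-V/def2-TZVP//B3LYP-D3(BJ)/def2-SVP in the gas phase. The blind forecast of 4.0 kcal/mol for the reaction energy in electronic energy between the separate, relaxed molecules of the two sides at ωB97M-V/def2-TZVP//B3LYP-D3(BJ)/def2-SVP in the gas phase was 2.6 kcal/mol too high.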